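On both sides of the step the ruthenium keeps its ring ligand and its chelating diamine, and the methoxy-bearing aromatic ring keeps its fused oxygen ring and the methylcyclohexenyl group on that ring. The partners are an aromatic aldehyde and a ruthenium hydride, and the step reads `COc1cc([CH:2]=[O:6])cc2c1C[C@@](C)([C@H]1CC=C(C)CC1)O2.[RuH:3]<-1<-2<-3<-4<-5<-6([N](CC[NH2:5]6)S(c6ccc(C)cc6)(=O)=O)<-[c]6(C(C)C)[cH]5[cH]1[c]4(C)[cH]2[cH]63>>COc1cc([CH2:2][OH:6])cc2c1C[C@@](C)([C@H]1CC=C(C)CC1)O2.[Ru:3]<-1<-2<-3<-4<-56(<-[c]7(C)[cH]5[cH]1[c]4(C(C)C)[cH]3[cH]27)[NH:5]CC[N]6S(=O)(=O)c1ccc(C)cc1`. The origin of both energies and geometries is OrbMol v2 (a neural network potential). Arrows in the drawing mark atoms through which ligands lend electrons to the metal, and arrows from neighbouring carbons stand for one side-on hold. The drawing shows a transfer of two hydrogens, one from ruthenium and one from nitrogen, to a carbonyl group. The ligands of Ru3 at the start include cymene and a tosylated ethylenediamine. The other nitrogen of the chelate, N5, carries H5, while H3 is the hydride on the metal; C2 is the aldehyde carbon, attached to the aromatic ring, and O6 is its oxygen. By the drawing, C2-H3 and O6-H5 form, and Ru3-H3 and N5-H5 break. The product is a primary benzylic alcohol, and N5 stays attached to Ru3 as an amido nitrogen. This is a single step of the cycle, from a complex taken as formed. The drawing leaves questions open. How is the aldehyde turned against the metal complex? The aromatic ring on C2 faces the ring ligand of Ru3, and the opposite arrangement was not computed. Do the hydride and the proton travel in one passage, or does an intermediate stand between them? The path runs through to the alcohol, and it is less sure that no ion pair, with the hydride alone moved, lies on the way behind a saddle point of its own. In what form do the partners appear at the two ends? At the start and at the end the two drawn molecules lie together as a single complex. No bond lengths are given for the start and the end, as too few were checked. At the saddle point the hydride lies nearer to carbon than to the metal but still bridges both, and the proton is on the move. At the top C2-H3 measures 1.23 Å, while Ru3-H3 is 1.88 Å at the top. At the top N5-H5 reads 1.21 Å, and O6-H5 stands at 1.28 Å at the top. At the top O6-C2 measures 1.32 Å, and Ru3-N5 is 2.08 Å at the top. At the top the angle Ru3-H3-C2 comes to 146°, and at the top the angle N5-H5-O6 comes to 167°. OrbMol v2 imitates ωB97M-V/def2-TZVPD; a small network trained at that level on like steps corrected the electronic energies. Zero-point energy is missing from the electronic energies, and a hydrogen moves in this step. Gas-phase electronic energy is meant, counted from the starting form. The step has a barrier that comes to 16.0 kcal/mol. The start is one located arrangement of the partners, in one conformer, which need not be the lowest. The second minimum sits 1.4 kcal/mol above the first, and the alcohol complex faces an activation barrier of 14.6 kcal/mol for the way back.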